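In `CO/[C:6](=[N:8]\C)[N-:9][N+:7]#[C:5]C(F)F>>CO[c:6]1[n:8](C)[c:5](C(F)F)[n:7][n:9]1`, C5 at one end of the open chain of the reactant carries a difluoromethyl group, and N8 at the other end carries a methyl group. As drawn, from left to right, this step is a ring closure of an N-imidoyl nitrile imine to a 4H-1,2,4-triazole. The chain runs through C5, N7, N9, C6 and N8. C5 is triply bonded to N7, which bears a formal positive charge, and N7 is singly bonded to N9, which bears a formal negative charge. C6 carries a methoxy group, a single bond to N9 and a double bond to N8. The new bond C5-N8 joins the two ends of the chain, and a five-membered ring closes. N9-C6 rises to a double bond, and C6-N8 drops to a single bond. C5-N7 is a triple bond in the reactant and a double bond in the product. The product carries no formal charges, and its N8 has three single bonds: to C5, to C6 and to the methyl group. As its zero a barrier has the reactant at its lowest located minimum; barriers are told in electronic energy, at B3LYP-D3(BJ)/def2-SVP; the structures are the gas-phase ones throughout, and a solvent model is laid on them in single-point calculations. This step's barrier is 6.2 kcal/mol in the gas phase and 7.3 kcal/mol in a conductor-like polarizable continuum model of acetonitrile: the change of medium shifts the barrier by +1.1 kcal/mol. Looking at all 44 counted steps of this class, the barrier shifts by a median of +0.9 kcal/mol, in eight of ten steps by +0.3 kcal/mol to +1.4 kcal/mol; this step, itself counted, lies within that span. If a further step of this class is in question, to get the barrier in the conductor-like model of acetonitrile, add 0.9 kcal/mol to the one in the gas phase, plus or minus 0.6 kcal/mol, the farthest that the span runs from its median; the margin takes up the spread of the shift: how near a continuum model comes to a real solvent is another matter; at 0.6 kcal/mol the margin is over half of the median's 0.9 kcal/mol: the rule says which way the barrier shifts rather than how far. For the step at hand, 6.2 kcal/mol plus 0.9 kcal/mol gives 7.1 kcal/mol, and the calculation in the conductor-like model of acetonitrile has 7.3 kcal/mol; the gap, 0.2 kcal/mol, lies inside the margin; the barrier in the gas phase, left as it is, lies 1.1 kcal/mol from the value computed in the conductor-like model of acetonitrile.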